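Student: How does this step run, bond by bond: `C[Si](C)(C)O[C:5]1=[CH:2][C@H:9](C)[O:7][C:6](=O)[CH2:4]1>>C[Si](C)(C)O[C:5](/[CH:2]=[CH:9]/C)=[CH2:4].O=[C:6]=[O:7]`?

Tutor: Begin with the bonds that have to go. C4-C6 breaks and C9-O7 breaks, and no new link between separate atoms appears anywhere on the drawing. The reactant is a six-membered ring with one oxygen in it. Cutting those two bonds releases C6 with O7 and its carbonyl oxygen as carbon dioxide, and the remaining carbons form an open chain. The step drawn here, read from left to right, is a retro-hetero-Diels-Alder loss of carbon dioxide from a 3,6-dihydro-2-pyranone to a diene.

Now look at what sits on the reacting atoms. C5 carries the trimethylsilyloxy group and C9 carries a methyl group. The drawing also demands a reshuffle of the other bonds: C5-C2 drops to a single bond, while C4-C5, C2-C9 and O7-C6 each rise to a double bond.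

That leaves open questions. Do the two breaking bonds go at one moment, or does one run ahead? Where between reactant and product does the saddle point lie? And how much does the step cost?

Take the geometry. The calculation starts from C4-C6 measuring 1.52 Å at the reactant end of the path and C9-O7 measuring 1.45 Å. The saddle point shows lengths of 1.65 Å for C4-C6 and 2.23 Å for C9-O7 at the transition state.

To judge how far each bond has come, we need a scale: charges are IAO charges and bond orders are Wiberg bond orders in the IAO basis, at B3LYP-D3(BJ)/def2-SVP. The bond order of C4-C6 at the transition state, 0.76, is larger than that of C9-O7, 0.24. On that scale, C4-C6 stands at 20% of its change in bond order at the transition state, and C9-O7 stands at 73% of its change in bond order. As for the sequence, along the path C4-C6 lags behind C9-O7. The path runs in one stage.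

What about the bonds around the ring? The same structure has a C2-C9 bond order of 1.48 at the transition state, an O7-C6 bond order of 1.46 and a C4-C5 bond order of 1.13.

Where does the charge go as the ring oxygen parts from C9? The computed values are a charge of -0.34 e on O7 at the reactant end of the path and a charge of -0.50 e on O7 at the transition state.

So where on the path are we? The two breaking bonds have made 47% of their change in bond order on average, and this is a central transition state.

Finally, the energies: unless something else is named, an energy here is an electronic energy at ωB97M-V/def2-TZVP on geometries from B3LYP-D3(BJ)/def2-SVP in the gas phase and a barrier is counted from the minimum at the reactant end of the path. The climb comes out as a 29.9 kcal/mol barrier above the minimum at the reactant end of the path, in electronic energy at ωB97M-V/def2-TZVP//B3LYP-D3(BJ)/def2-SVP in the gas phase. And where does the step end? The calculation arrives at a 0.6 kcal/mol reaction energy between the minima at the two ends of the path, in electronic energy at ωB97M-V/def2-TZVP//B3LYP-D3(BJ)/def2-SVP in the gas phase.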